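The forecaster saw the drawn structures, the bonds that change, the level of theory and the medium; it saw no number of the calculation. The reaction as drawn is `Br[C:1]([CH:2]=[C:6]=[O:4])=[O:7].FC(F)(F)/[N:10]=[CH:5]/c1ccccc1>>FC(F)(F)[N:10]1[C:6](=[O:4])[CH:2]=[C:1](Br)[O:7][C@H:5]1c1ccccc1`. As drawn, from left to right, this step is a [4+2] cycloaddition of an alpha-oxoketene with an imine to a 2,3-dihydro-1,3-oxazin-4-one. Partner A is `[O:4]=[C:6]=[CH:2][C:1](=[O:7])Br`, which bears C1, C2, O4, C6 and O7, and partner B is `FC(F)(F)/[N:10]=[CH:5]/c1ccccc1`, which bears C5 and N10. The product is drawn with a six-membered ring. Two bonds form, O7-C5 and C6-N10. C1-C2 rises to a double bond, while O7-C1, C2-C6 and C5-N10 each drop to a single bond. Bromine stays on C1, the trifluoromethyl group stays on N10, and the phenyl group stays on C5.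

The forecaster reasoned that the central ketene carbon C6 should be a strong electrophile and that the nitrogen lone pair of the imine should be the best nucleophile present. Attack of N10 on C6 was thus expected to lead the way. The forecaster expected O7-C5 to trail, because the acyl oxygen would be only weakly nucleophilic and C5 would turn electrophilic only once N10 had started to donate into the ketene. The forecaster concluded that the two bonds would have very different lengths at the transition state, with C6-N10 the shorter and O7-C5 still long. The trifluoromethyl group on N10 was thought to weaken the lead interaction and to raise the barrier. The bromine on C1 and the acyl group should partly compensate by making the ketene more electrophilic. The forecaster concluded that the barrier above the encounter complex would reflect this balance. The forecaster judged that the transition state would be central overall, since one bond would be well advanced and the other would have barely begun.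

The computed path crosses a saddle point with a single imaginary frequency of 176i cm-1. Of the stretching of the two forming bonds in the imaginary mode, C6-N10 makes up 97%; of the stretching of the two forming bonds in the imaginary mode, O7-C5 makes up 3%. The optimised structure at this point has C6-N10 measuring 1.93 Å at the transition state. The forecast of 1.95 Å for C6-N10 is 0.02 Å longer than the calculated value and counts as a hit. The second forming bond appears as O7-C5 measuring 2.60 Å. The forecast of 2.45 Å for O7-C5 is 0.15 Å shorter than the calculated value and counts as a hit. The ring then closes with C6-N10 measuring 1.42 Å at the product end of the path and O7-C5 measuring 1.44 Å.

The next question concerns the electrons of these bonds. The charges are IAO charges and the bond orders are of Wiberg's kind, in the IAO basis, at B3LYP-D3(BJ)/def2-SVP. The saddle point carries C6-N10 with a bond order of 0.40 at the transition state and O7-C5 with a bond order of 0.02. Within partner A the same structure has C1-C2 with a bond order of 1.23, O7-C1 with a bond order of 1.79 and C2-C6 with a bond order of 1.42, alongside O4-C6 with a bond order of 1.93. Partner B keeps C5-N10 with a bond order of 1.68. The path starts with N10 with a charge of -0.34 e at the reactant end of the path and reaches the saddle point with N10 with a charge of -0.23 e at the transition state. The partner atom of that nitrogen starts as C6 with a charge of 0.51 e at the reactant end of the path and arrives as C6 with a charge of 0.43 e at the transition state. C6-N10 stands at 39% of its change in bond order, and O7-C5 stands at 2% of its change in bond order. On average the two forming bonds stand at 20% of their change in bond order. The blind forecast that the transition state would be central does not hold: the transition state is early.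

The energies come last. For them, barriers are counted from the complex of the two partners; unless something else is named they are given in electronic energy, in the gas phase, at ωB97M-V/def2-TZVP//B3LYP-D3(BJ)/def2-SVP. The electronic distortion energy of partner A at B3LYP-D3(BJ)/def2-SVP in the gas phase, 19.4 kcal/mol, is larger than that of partner B, 2.5 kcal/mol. Set against this is an electronic interaction energy of -23.0 kcal/mol between the two distorted partners at the transition state at B3LYP-D3(BJ)/def2-SVP in the gas phase. For the whole step the calculation gives a reaction energy in electronic energy between the minima at the two ends of the path at ωB97M-V/def2-TZVP//B3LYP-D3(BJ)/def2-SVP in the gas phase that comes to -12.5 kcal/mol. The climb to the transition state comes out as a barrier in electronic energy above the complex of the two partners at ωB97M-V/def2-TZVP//B3LYP-D3(BJ)/def2-SVP in the gas phase that comes to 11.7 kcal/mol. The blind forecast of 14.0 kcal/mol for the barrier in electronic energy above the complex of the two partners at ωB97M-V/def2-TZVP//B3LYP-D3(BJ)/def2-SVP in the gas phase lies 2.3 kcal/mol over the calculated value.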